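`C[Si](C)(C)[C:6](=[CH2:3])[CH-:2][N+:8](C)=[CH2:7]`

A trimethylsilyl group sits on C6 and a methyl group on N8 in the reaction as drawn, `C[Si](C)(C)[C:6](=[CH2:3])[CH-:2][N+:8](C)=[CH2:7]>>C[Si](C)(C)[C:6]1=[CH:2][N:8](C)[CH2:7][CH2:3]1`. The step drawn here, read from left to right, is a 1,5-electrocyclisation of a C-vinyl azomethine ylide.

What does the reactant hold? The reactant `[CH2:3]=[C:6]([CH-:2][N+:8](=[CH2:7])C)[Si](C)(C)C` is an open chain of five atoms, in the sequence C3, C6, C2, N8, C7. C3 and C7 are its two ends, and each is a methylene end with two hydrogens. C3 is joined to C6 by a double bond, and C7 is joined to N8 by a double bond. C2, at the centre of the chain, carries one hydrogen and a formal negative charge. It is joined by single bonds to C6 and to N8, and N8 carries the formal positive charge.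

Which bonds change, and between which atoms? C7-C3 forms and joins the two ends of the chain. C6-C3 drops to a single bond. N8-C7 also drops to a single bond. C2-C6 rises to a double bond. No bond breaks, and every atom of the reactant stays in the molecule.

What is new in the product? The product `C[N:8]1[CH:2]=[C:6]([Si](C)(C)C)[CH2:3][CH2:7]1` is neutral and holds a five-membered ring with one nitrogen in it. Its one double bond joins C2 and C6. C6 now bears the trimethylsilyl group as a ring member, and C2 bears its one hydrogen beside N8. C3 and C7 are now neighbouring ring methylene units. N8 bears its methyl group and has three single bonds.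

Both barriers are electronic energies in the gas phase, counted from the reactant at its lowest located minimum, on geometries from B3LYP-D3(BJ)/def2-SVP. Between B3LYP-D3(BJ)/def2-SVP and B3LYP-D3(BJ)/def2-TZVP this step's barrier moves by +0.7 kcal/mol: from 8.2 kcal/mol to 8.9 kcal/mol. Over 93 steps of the class, computed alike, that change has a median of +0.5 kcal/mol; its middle eight tenths run from +0.3 kcal/mol to +1.0 kcal/mol: this step lies inside that span. Between B3LYP-D3(BJ)/def2-SVP and B3LYP-D3(BJ)/def2-TZVP the class's median move is small, +0.5 kcal/mol: on a next step of this class computed alike it is the allowance that counts: 0.5 kcal/mol around the barrier at B3LYP-D3(BJ)/def2-SVP with the median added, as in eight of ten or more of these steps. This step's own sum, 8.7 kcal/mol, misses its barrier at B3LYP-D3(BJ)/def2-TZVP by 0.2 kcal/mol: within the allowance; without the median added the miss is 0.7 kcal/mol; this step is itself among the 93 steps counted.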